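`C[C:9](=[O:8])[N:7](C1OCCO1)[SiH3:2]>>C/[C:9]([O:8][SiH3:2])=[N:7]\C1OCCO1`

`CC[N:7]([SiH3:2])[C:9](C)=[O:8]>>CC/[N:7]=[C:9](\C)[O:8][SiH3:2]`

Read from left to right, both reactions drawn here are of one class: each is a 1,3-shift of a silyl group from nitrogen to oxygen.

One change separates the two structures: the group on N7. In the 1,3-dioxolan-2-yl member, N7 carries a saturated ring, attached through the ring carbon that stands between the two ring oxygens. That ring has five atoms: three carbons and two oxygens. In the ethyl member, N7 carries an ethyl group instead. Everything else is identical. Each reactant is a silylated acetamide: N7 is bonded to the carbonyl carbon C9 and to the silicon Si2, C9 bears a methyl group, and C9 is doubly bonded to O8.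

The bond changes are the same in both members. The Si2-O8 bond forms and the Si2-N7 bond breaks, so the silyl group moves across the nitrogen-carbon-oxygen unit. As drawn, N7-C9 rises to a double bond and C9-O8 drops to a single bond.

Note for later: the varied group sits directly on N7, a reacting atom, the one where a bond breaks. The bond joining that group to N7 stays intact in both members.

Each product is a silyl imidate: O8 carries the silyl group, C9 keeps its methyl group, and N7 is doubly bonded to C9 and singly bonded to the varied group.

No structure is optimised anew for either level: the geometries are those of B3LYP-D3(BJ)/def2-SVP; the kind of energy and the medium stay the same throughout: electronic energy, in the gas phase; for either member a barrier is the height above the reactant at its lowest located minimum; two barriers that lie 1.0 kcal/mol or less apart count as too close to call.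

At B3LYP-D3(BJ)/def2-SVP one finds a barrier of 14.8 kcal/mol for the 1,3-dioxolan-2-yl member and of 13.6 kcal/mol for the ethyl member: the ethyl member has the lower barrier, by 1.2 kcal/mol.

At ωB97M-V/def2-TZVP the barrier is 12.1 kcal/mol for the 1,3-dioxolan-2-yl member and 11.3 kcal/mol for the ethyl member: 0.8 kcal/mol apart, and so too close to call.

With the change of level the 1,3-dioxolan-2-yl member's barrier moves by -2.7 kcal/mol and the ethyl member's by -2.3 kcal/mol; the gap between the two, counted as the ethyl member's barrier less the 1,3-dioxolan-2-yl member's, changes from -1.2 kcal/mol to -0.8 kcal/mol, by 0.4 kcal/mol.

Among 244 counted pairs that 171 reactions of the class form, the same change of level moves a barrier by 2.1 kcal/mol in the median and a pair's gap by 0.4 kcal/mol, sizes without sign; eight of ten gaps move by 0.8 kcal/mol or less; 162 of the pairs have a gap that is called at B3LYP-D3(BJ)/def2-SVP: at ωB97M-V/def2-TZVP the order is kept in 134 of these, turned round in none and too close to call in 28; this pair is among those counted.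

If a further pair of this class is in question, what the gap is at B3LYP-D3(BJ)/def2-SVP serves as the estimate at ωB97M-V/def2-TZVP, and eight of ten stay within 0.8 kcal/mol of that; a barrier by itself moves by 2.1 kcal/mol in the median, at least twice as far as a gap (0.4 kcal/mol); these numbers leave aside how near either level comes to the truth.

For this pair the gap's move is 0.4 kcal/mol: within the 0.8 kcal/mol that covers eight cases of ten; and the order that is called at B3LYP-D3(BJ)/def2-SVP cannot be called at ωB97M-V/def2-TZVP.

How often such an estimate holds was counted on some computed cases of the class; for further cases it may hold less often.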